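In `CC(=O)OC[CH2:9][C:2](=O)[CH:1]=[N+:8]=[N-:6]>>CC(=O)OC[CH2:9][CH:1]=[C:2]=O.[N:8]#[N:6]`, C9-C1 forms, while C9-C2 and C1-N8 break. The step drawn here, read from left to right, is a Wolff rearrangement. The reactant `CC(=O)OC[CH2:9][C:2](=O)[CH:1]=[N+:8]=[N-:6]` is a diazo ketone whose chain ends in an acetate ester. C1 carries one hydrogen and is bonded to C2 and, through a double bond, to N8 of the diazo group. N8 bears the formal positive charge and the terminal N6 the formal negative charge. C2 is the carbonyl carbon, with a doubly bonded oxygen and with C1 and C9 as its other two neighbours. C9 is a methylene carbon, joined on its other side to a second methylene group that carries the ester oxygen. Two products stand on the right. One is the ketene `CC(=O)OC[CH2:9][CH:1]=[C:2]=O`, in which C1 carries C9 and C2 has C1 and the oxygen as its two neighbours. C2-C1 rises to a double bond, which gives a cumulated chain of C1, C2 and the oxygen. The other is the nitrogen molecule `[N:8]#[N:6]`, in which N8 and N6 are triply bonded and bear no formal charge. A reaction energy is the difference between the separate, relaxed molecules of the two sides; the comparison is of electronic energies in the gas phase; the geometries come from B3LYP-D3(BJ)/def2-SVP and stay the same at both levels. The reaction energy of this step is -22.2 kcal/mol at B3LYP-D3(BJ)/def2-SVP, -34.0 kcal/mol at ωB97M-V/def2-TZVP, a shift of -11.8 kcal/mol. Among the 110 steps counted for this class, the median shift is -11.2 kcal/mol, with eight of ten between -12.1 kcal/mol and -10.9 kcal/mol; among those counted, this step lies inside that span. With a further step of this class in hand, the reaction energy at ωB97M-V/def2-TZVP is estimated as the one at B3LYP-D3(BJ)/def2-SVP less 11.2 kcal/mol, with a margin of 0.9 kcal/mol, as far as that span reaches from the median; the margin is on the shift between the two levels alone, not on how accurate either level is. Applied to this step, the rule turns -22.2 kcal/mol into -33.4 kcal/mol (less 11.2 kcal/mol), where ωB97M-V/def2-TZVP gives -34.0 kcal/mol; the two values lie 0.6 kcal/mol apart, inside the margin.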